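What sits on the reacting atoms in `C[S@@+:7]([CH2-:8])[CH2:5][CH2:4]c1ccco1>>C[S:7][CH3:8].c1coc([CH:4]=[CH2:5])c1`? S7 carries a positive formal charge and bears a methyl group, the methylene C8 with its negative formal charge, and C5. C5 is joined to C4, and C4 holds H4 and a furan ring. The right side shows the sulfide `C[S:7][CH3:8]` and the alkene `[CH2:5]=[CH:4]c1ccco1`, both neutral. Setting the two sides against each other, H4-C8 forms, H4-C4 breaks and C5-S7 breaks, while C4-C5 rises to a double bond.

The step drawn here, read from left to right, is an alpha',beta elimination of a free sulfonium ylide over five centres, the ylide carbon taking the beta hydrogen, giving an alkene and a sulfide.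

What would one expect before any number is known? The forecaster reasoned that C8 would be a strongly basic internal base with no acceptor group on it. It expected the furan ring to make H4 more acidic. The forecaster argued that negative character developing at C4 would spread into the ring. Both factors should bring the barrier down. The cyclic arrangement with its long carbon-sulfur bond should keep the barrier from vanishing. For the overall change, the forecaster thought that turning a charge-separated reactant into two neutral molecules should make the step strongly downhill. It also reasoned that trading a weak carbon-sulfur bond for a conjugated carbon-carbon pi bond should help.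

How high is the saddle point, and what would such a figure mean? The kind of energy and the zero have to be fixed first. What follows is electronic energy at ωB97M-V/def2-TZVP on geometries from B3LYP-D3(BJ)/def2-SVP in the gas phase, with each barrier counted from the reactant at its lowest located minimum, wherever nothing else is named. The calculation finds a 13.0 kcal/mol barrier above the reactant at its lowest located minimum, in electronic energy at ωB97M-V/def2-TZVP//B3LYP-D3(BJ)/def2-SVP in the gas phase. The blind forecast of 18.0 kcal/mol for the barrier in electronic energy above the reactant at its lowest located minimum at ωB97M-V/def2-TZVP//B3LYP-D3(BJ)/def2-SVP in the gas phase lies 5.0 kcal/mol over the calculated value.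

A careful reader next checks a second starting point. That count comes to a 13.0 kcal/mol barrier above the minimum at the reactant end of the path, in electronic energy at ωB97M-V/def2-TZVP//B3LYP-D3(BJ)/def2-SVP in the gas phase.

Does the height hang on the method? Level after level on the same structures (the saddle point and the minima on both sides, from B3LYP-D3(BJ)/def2-SVP), the barrier in electronic energy above the reactant at its lowest located minimum in the gas phase reads 6.2 kcal/mol at B3LYP-D3(BJ)/def2-SVP, 9.7 kcal/mol at B3LYP-D3(BJ)/def2-TZVP, 9.5 kcal/mol at M06-2X/6-311+G(d,p), 9.0 kcal/mol at M06-2X/6-31G(d) and 13.0 kcal/mol at ωB97M-V/def2-TZVP. How far does each level stand from the one that supplied the geometries? Taken in turn, with B3LYP-D3(BJ)/def2-SVP as the reference, B3LYP-D3(BJ)/def2-TZVP//B3LYP-D3(BJ)/def2-SVP gives a barrier, counted from the reactant at its lowest located minimum, that is 3.5 kcal/mol higher, in electronic energy in the gas phase. Next, with B3LYP-D3(BJ)/def2-SVP as the reference, M06-2X/6-311+G(d,p)//B3LYP-D3(BJ)/def2-SVP gives a barrier, counted from the reactant at its lowest located minimum, that is 3.3 kcal/mol higher, in electronic energy in the gas phase. Then with B3LYP-D3(BJ)/def2-SVP as the reference, M06-2X/6-31G(d)//B3LYP-D3(BJ)/def2-SVP gives a barrier, counted from the reactant at its lowest located minimum, that is 2.8 kcal/mol higher, in electronic energy in the gas phase.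

Where does the step lead? The path shows a reaction energy of -35.6 kcal/mol between the minima at the two ends of the path, in electronic energy at ωB97M-V/def2-TZVP//B3LYP-D3(BJ)/def2-SVP in the gas phase. The step has a reaction energy of -40.9 kcal/mol between the minima at the two ends of the path, in electronic energy at B3LYP-D3(BJ)/def2-SVP in the gas phase. The calculation reports a reaction energy of -32.3 kcal/mol between the separate, relaxed molecules of the two sides, in electronic energy at ωB97M-V/def2-TZVP//B3LYP-D3(BJ)/def2-SVP in the gas phase. The blind forecast of -30.0 kcal/mol for the reaction energy in electronic energy between the separate, relaxed molecules of the two sides at ωB97M-V/def2-TZVP//B3LYP-D3(BJ)/def2-SVP in the gas phase lies 2.3 kcal/mol over the calculated value.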